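How high is the barrier in this step? The reaction as drawn: `CSc1nc(Cl)cc(C(c2cc3c(cc2)n(cc3[CH:7]=[O:1])C)=O)c1.Cc1cc(C)c(c(c1)C)N1[C:5]N2CCCC2=N1.CO>>O=C(c1ccc2n(cc([C@H:7]([c:5]3[n+](nc4n3CCC4)-c3c(cc(C)cc3C)C)[O-:1])c2c1)C)c1cc(nc(Cl)c1)SC.CO`. As drawn, the step is an addition of an N-heterocyclic carbene to an aldehyde, with methanol beside the oxygen.

Look at the reacting atoms. In the substrate, C7 is the aldehyde carbon: it carries O1 and a hydrogen, and it is bonded to a five-membered ring that holds a nitrogen with a methyl group. The ketone and the ring with the chlorine and the methylthio group are drawn unchanged on both sides. In the mesityltriazolylidene, C5 sits in a five-membered ring between two nitrogens, and the mesityl group stands on one of them. The methanol is drawn unchanged as well.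

C7-C5 forms, and C7-O1 falls to a single bond. In the product, O1 carries a negative charge and the nitrogen bearing the mesityl group a positive one.

Two things are open. How close do C7 and C5 stand at the transition state? How much double-bond character does C7-O1 keep there?

One note: GFN2-xTB provided the bond orders, of Wiberg's kind. The optimised transition state shows C7-C5 of length 2.06 Å at the saddle point and C7-C5 with a bond order of 0.38. The same picture has C7-O1 with a bond order of 1.54. For comparison, the product side shows C7-C5 of length 1.53 Å at the product end of the path.

Now to the energy: barriers count from the minimum at the start of the path, as gas-phase electronic energy; in that minimum the molecules lie together as one complex. The source of energies and coordinates is OrbMol v2 (a neural network potential). The potential imitates ωB97M-V with def2-TZVPD. Electronic energies were corrected by a small network taught on similar steps at the potential's target DFT level. The step has a barrier that comes to 8.4 kcal/mol. And where does the step come out in energy? The calculation shows an energy change of -1.0 kcal/mol, between the two end minima, the products staying together as one complex. The barrier starts from one conformer and arrangement of the partners, and a lower one may exist. The drawing leaves out a hydrogen bond from a hydroxyl hydrogen of the methanol to O1, present at all three points.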